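What has to happen in `C[C:4](N)([NH2:6])[CH2:9][CH:2]=[CH2:5]>>[H]/[N:6]=[C:4](\C)N.[CH3:5][CH:2]=[CH2:9]`, and what should I allow for when I have the barrier of this step from one kind of calculation and want it from another?

C5-H6 has to be made, and N6-H6 and C4-C9 have to be broken. Sorted by what happens to the bonds, this step stands with steps that start from one molecule, from two public data sets, recomputed alike, in which likewise a carbon-hydrogen bond forms, a carbon-carbon bond breaks, a hydrogen-nitrogen bond breaks, a carbon-carbon single bond becomes a double bond, a carbon-nitrogen single bond becomes a double bond and a carbon-carbon double bond becomes a single bond. The class takes in which changing bonds share an atom and leaves out all else in a structure; in size the members go up to 10 non-hydrogen atoms.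

The reactant is a single open-chain molecule, a diamine with both nitrogens on the same carbon. That carbon, C4, carries four groups: a methyl group, an amino group, the amino group of N6, and the methylene carbon C9. N6 bears two hydrogens, and H6 is one of them. C9 links C4 to the alkene, whose inner carbon is C2 and whose terminal methylene carbon is C5. At the saddle point the reacting atoms C4, C9, C2, C5, H6 and N6 form a ring of six atoms. The products are two molecules. C4-N6 rises to a double bond in an amidine, where N6 bears one hydrogen and C4 the methyl and amino groups. C2-C9 rises to a double bond and C5-C2 drops to a single bond in propene, where C5 is now a methyl carbon bearing the former H6.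

Gas phase, electronic energies, barriers from the minimum at the reactant end of the path; the geometries come from B3LYP-D3(BJ)/def2-SVP. -0.7 kcal/mol: by so much this step's barrier moves from B3LYP/def2-SVP, 33.8 kcal/mol, to B3LYP-D3(BJ)/def2-SVP, 33.1 kcal/mol. The class's own record, 62 steps computed alike: a median move of -0.8 kcal/mol, eight of ten from -1.5 kcal/mol to -0.2 kcal/mol: this step lies inside that span. The rule to carry over to a next step of this class computed alike: barrier at B3LYP/def2-SVP plus the class's median gives the barrier at B3LYP-D3(BJ)/def2-SVP, within 0.7 kcal/mol for eight of ten or more of the steps counted. If nothing is added, this step's barrier at B3LYP/def2-SVP is 0.7 kcal/mol off the one at B3LYP-D3(BJ)/def2-SVP; once the median is added the distance is 0.1 kcal/mol (the sum: 33.0 kcal/mol): within the allowance. This step belongs to the 62 steps counted. B3LYP-D3(BJ)/def2-SVP puts this step's barrier too low: on the same geometries ωB97M-V/def2-TZVP gives 44.1 kcal/mol.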